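`C[n:6]1[n:8][c:5](-c2ccco2)[o:1][c:9]1=O`

I start with the drawing. A methyl group sits on N6. A furan ring sits on C5. C9 carries a carbonyl oxygen and is bonded to both O1 and N6. N8 links N6 to C5, and O1 closes the five-membered ring.

Here is the step: `C[n:6]1[n:8][c:5](-c2ccco2)[o:1][c:9]1=O>>C[N-:6][N+:8]#[C:5]c1ccco1.O=[C:9]=[O:1]`.

As drawn, from left to right, this step is a loss of carbon dioxide from a 1,3,4-oxadiazol-2(3H)-one to a nitrile imine.

Two bonds break, C5-O1 and N6-C9. C9 leaves with O1 and its carbonyl oxygen as carbon dioxide. On the product side, C5-N8 is drawn as a triple bond, and N6 keeps its methyl group and bears a formal negative charge.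

How high is the climb, and where does it end? I take up the forecaster's reasoning from these structures. The forecaster expected the step to run uphill on the electronic surface. It reasoned that the new bonds in carbon dioxide and the triple bond of the nitrile imine would fall short of repaying the two broken ring bonds. The forecaster argued that the barrier should lie well above the reaction energy. It reasoned that both ring bonds would be partly broken at the saddle point while the nitrile imine would still be bent. It thought the furan ring should ease the barrier somewhat by stabilising positive character at C5.

Now I need an energy. What follows is electronic energy at ωB97M-V/def2-TZVP on geometries from B3LYP-D3(BJ)/def2-SVP in the gas phase wherever nothing else is named, with each barrier counted from the reactant at its lowest located minimum.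

I go straight to the height of the saddle point. The calculation gives a barrier of 58.4 kcal/mol in electronic energy above the reactant at its lowest located minimum at ωB97M-V/def2-TZVP//B3LYP-D3(BJ)/def2-SVP in the gas phase.

On the climb, the blind forecast of 38.0 kcal/mol for the barrier in electronic energy above the reactant at its lowest located minimum at ωB97M-V/def2-TZVP//B3LYP-D3(BJ)/def2-SVP in the gas phase was 20.4 kcal/mol too low.

Next I ask where the count starts. The minimum at the reactant end of the path is a starting point of its own. From there I read a barrier of 58.3 kcal/mol in electronic energy above the minimum at the reactant end of the path at ωB97M-V/def2-TZVP//B3LYP-D3(BJ)/def2-SVP in the gas phase.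

Now I keep the geometries and change the level. The barrier in electronic energy above the reactant at its lowest located minimum in the gas phase, always with the saddle point and the minima on both sides as optimised at B3LYP-D3(BJ)/def2-SVP, comes to 51.6 kcal/mol at B3LYP-D3(BJ)/def2-SVP, 56.2 kcal/mol at PBE0-D3(BJ)/def2-TZVP, 55.1 kcal/mol at ωB97X-D/6-311+G(d,p) and 58.4 kcal/mol at ωB97M-V/def2-TZVP.

I take the shifts one at a time. Set against B3LYP-D3(BJ)/def2-SVP, PBE0-D3(BJ)/def2-TZVP//B3LYP-D3(BJ)/def2-SVP raises the barrier, counted from the reactant at its lowest located minimum, by 4.6 kcal/mol, both in electronic energy in the gas phase.

Then the other one. Set against B3LYP-D3(BJ)/def2-SVP, ωB97X-D/6-311+G(d,p)//B3LYP-D3(BJ)/def2-SVP raises the barrier, counted from the reactant at its lowest located minimum, by 3.5 kcal/mol, both in electronic energy in the gas phase.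

That leaves the far side of the saddle point, where the step leads.

The path shows a reaction energy of 45.4 kcal/mol in electronic energy between the minima at the two ends of the path at ωB97M-V/def2-TZVP//B3LYP-D3(BJ)/def2-SVP in the gas phase.

The step also has a reaction energy of 39.9 kcal/mol in electronic energy between the minima at the two ends of the path at B3LYP-D3(BJ)/def2-SVP in the gas phase.

The calculation adds a reaction energy of 49.3 kcal/mol in electronic energy between the separate, relaxed molecules of the two sides at ωB97M-V/def2-TZVP//B3LYP-D3(BJ)/def2-SVP in the gas phase.

The blind forecast of 18.0 kcal/mol for the reaction energy in electronic energy between the separate, relaxed molecules of the two sides at ωB97M-V/def2-TZVP//B3LYP-D3(BJ)/def2-SVP in the gas phase was 31.3 kcal/mol too low.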